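`C[C:2]1(C)[C:1](=O)[CH:5]=[C:3]1OC(F)(F)F`

Two methyl groups sit on C2, and C2 is bonded to the carbonyl carbon C1. A trifluoromethoxy group sits on C3. C3 is bonded to C2 and doubly bonded to C5, and C5 carries one hydrogen and is bonded to C1. The ring as drawn has four members. The step as drawn is `C[C:2]1(C)[C:1](=O)[CH:5]=[C:3]1OC(F)(F)F>>C[C:2](C)=[C:3](OC(F)(F)F)[CH:5]=[C:1]=O`. The step drawn here, read from left to right, is an electrocyclic ring opening of a cyclobutenone to a vinylketene.

Which bonds have to change? C1-C2 breaks. C3-C2 rises to a double bond, C1-C5 rises to a double bond, and C5-C3 drops to a single bond.

How hard should this be? The forecaster reasoned that the barrier would depend on how easily the ring would begin to unzip. It expected the two methyl groups to weaken the breaking bond. It expected them to stabilize the new double bond as well. It reasoned that an oxygen lone pair on C3 could lower the barrier further. The forecaster concluded that the barrier should sit below that of a plain ring of this class.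

What of the balance between the two sides? The forecaster reasoned that opening the ring and gaining a conjugated system would be offset by the costlier ketene. It expected the methyl groups and the oxygen on C3 to tip this toward the open form. The forecaster concluded that the reaction should be mildly uphill.

How high is the saddle point, then? The level is ωB97M-V/def2-TZVP//B3LYP-D3(BJ)/def2-SVP in the gas phase and the energies are given in electronic energy, unless something else is named; a barrier is counted from the reactant at its lowest located minimum. In the calculation the ring opening faces a barrier of 28.7 kcal/mol in electronic energy above the reactant at its lowest located minimum at ωB97M-V/def2-TZVP//B3LYP-D3(BJ)/def2-SVP in the gas phase. The blind forecast of 29.0 kcal/mol for the barrier in electronic energy above the reactant at its lowest located minimum at ωB97M-V/def2-TZVP//B3LYP-D3(BJ)/def2-SVP in the gas phase came out 0.3 kcal/mol too high, which counts as a hit.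

From where is the climb counted? The path has a minimum of its own on the reactant side, and from it comes a barrier of 28.7 kcal/mol in electronic energy above the minimum at the reactant end of the path at ωB97M-V/def2-TZVP//B3LYP-D3(BJ)/def2-SVP in the gas phase.

What do other levels make of the same saddle point? Keeping the structures of the saddle point and of the minima on both sides as B3LYP-D3(BJ)/def2-SVP gave them, the barrier in electronic energy above the reactant at its lowest located minimum in the gas phase is 24.7 kcal/mol at B3LYP-D3(BJ)/def2-SVP, 24.5 kcal/mol at B3LYP-D3(BJ)/6-31G(d), 28.4 kcal/mol at M06-2X/6-31G(d), 27.8 kcal/mol at M06-2X/def2-TZVP and 28.7 kcal/mol at ωB97M-V/def2-TZVP. Each of these can be set against the level that supplied the geometries. Going from B3LYP-D3(BJ)/def2-SVP to B3LYP-D3(BJ)/6-31G(d)//B3LYP-D3(BJ)/def2-SVP, in electronic energy in the gas phase, moves the barrier, counted from the reactant at its lowest located minimum, by 0.2 kcal/mol, which counts as about the same. Then going from B3LYP-D3(BJ)/def2-SVP to M06-2X/6-31G(d)//B3LYP-D3(BJ)/def2-SVP, in electronic energy in the gas phase, raises the barrier, counted from the reactant at its lowest located minimum, by 3.7 kcal/mol. Next, going from B3LYP-D3(BJ)/def2-SVP to M06-2X/def2-TZVP//B3LYP-D3(BJ)/def2-SVP, in electronic energy in the gas phase, raises the barrier, counted from the reactant at its lowest located minimum, by 3.1 kcal/mol.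

Three further shifts close the survey of the barrier. Going from the gas phase to the SMD (solvation model based on density) continuum model of toluene at B3LYP-D3(BJ)/def2-SVP, in electronic energy, raises the barrier, counted from the reactant at its lowest located minimum, by 1.3 kcal/mol. Then going from the gas phase to a conductor-like polarizable continuum model of acetonitrile at B3LYP-D3(BJ)/def2-SVP, in electronic energy, raises the barrier, counted from the reactant at its lowest located minimum, by 1.8 kcal/mol. Finally, going from the gas phase to the SMD (solvation model based on density) continuum model of acetonitrile at B3LYP-D3(BJ)/def2-SVP, in electronic energy, raises the barrier, counted from the reactant at its lowest located minimum, by 2.1 kcal/mol.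

Where does the step lead? The ring opening has a reaction energy in electronic energy between the separate, relaxed molecules of the two sides at ωB97M-V/def2-TZVP//B3LYP-D3(BJ)/def2-SVP in the gas phase that comes to 1.7 kcal/mol. The path has a reaction energy in electronic energy between the minima at the two ends of the path at ωB97M-V/def2-TZVP//B3LYP-D3(BJ)/def2-SVP in the gas phase that comes to 1.7 kcal/mol. The path also carries a reaction energy in electronic energy between the minima at the two ends of the path at B3LYP-D3(BJ)/def2-SVP in the gas phase that comes to -1.2 kcal/mol. The blind forecast of 2.0 kcal/mol for the reaction energy in electronic energy between the separate, relaxed molecules of the two sides at ωB97M-V/def2-TZVP//B3LYP-D3(BJ)/def2-SVP in the gas phase came out 0.3 kcal/mol too high, which counts as a hit.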